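Let us begin with the drawn structures on the board: `COc1ccc(C(=O)C[C@]2([OH:4])C(=O)Nc3ccccc32)cc1.CC(C)[C:2](=O)[n+:3]1ccc(N2CCCC2)cc1.CC(=O)[O-:8]>>COc1ccc(C(=O)C[C@]2([O:4][C:2](=O)C(C)C)C(=O)Nc3ccccc32)cc1.CC(=O)[OH:8].c1c[n:3]ccc1N1CCCC1`. On the left stand three partners. The substrate carries a tertiary hydroxyl group, O4 bonded to H4. In the isobutyryl pyrrolidinopyridinium, the carbonyl carbon C2 is bonded to the ring nitrogen N3, which bears the positive charge. The acetate brings its negative oxygen O8. On the right, O4 is bonded to C2 in the ester, the former H4 sits on O8 in acetic acid, and N3 is the nitrogen of a neutral pyridine ring. So O4-C2 forms, H4-O8 forms, C2-N3 breaks and O4-H4 breaks.

The drawing shows an acyl transfer from an acyl pyridinium ion to an alcohol, with a carboxylate taking the proton.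

The forecaster had the drawings, the bonds that change, the method and the questions, but no number. The forecaster expected acetate to sit close to the hydroxyl group and the pyridinium ring in the gas phase, which should raise the barrier. The forecaster reasoned that acetate should be a very strong base in the gas phase and that the acyl pyridinium should be a strong electrophile. The forecaster thought that O4 should become nearly alkoxide-like and that the loss of charge should favour the step. The forecaster judged that a tertiary carbon beside the amide carbonyl and the aryl ring should pay a penalty on meeting a carbonyl with a branched isopropyl group. The forecaster concluded that the barrier should stand above that of a simple primary alcohol.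

For the transition state, we would have H4 standing largely on O8 in the forecaster's view, since alkoxide character should drive the attack. The forecaster reasoned that the pyrrolidine donor group should make the pyridine a reasonably poor leaving group. It expected C2-N3 to be stretched but unbroken at the saddle point.

Now we turn to the calculation. OrbMol v2 (a neural network potential) produced both energies and geometries. The potential was built to copy ωB97M-V with def2-TZVPD. Electronic energies were corrected by a small network taught on related steps at the potential's target DFT level. The scale is gas-phase electronic energy, from the minimum at the start of the path; at the reactant end the molecules lie together as one complex.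

How high is this step? We write down a barrier of 8.8 kcal/mol. The blind guess of 14.0 kcal/mol for the barrier lies 5.2 kcal/mol over the calculated value. For the whole step the board gets a reaction energy of -16.5 kcal/mol from the first minimum to the last, where the products lie together as one complex. The start is one located arrangement of the partners, in one conformer, which need not be the lowest.

Next we draw the saddle point. Bond orders are of Wiberg's kind, taken from GFN2-xTB.

We take the proton's two bonds, beginning with the one it leaves. Here we have O4-H4 of length 1.02 Å at the reactant end beside O4-H4 at 1.58 Å at the saddle point. On the acetate side we note H4-O8 measuring 0.99 Å at the path's end beside H4-O8 of length 1.02 Å at the transition state. The guess of 1.08 Å for H4-O8 is 0.06 Å longer than the calculated value. The same two bonds carry an H4-O8 bond order of 0.72 and an O4-H4 bond order of 0.11.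

At the carbonyl carbon, the incoming oxygen shows O4-C2 measuring 1.35 Å at the product end of the path beside O4-C2 at 2.00 Å at the transition state, and we add an O4-C2 bond order of 0.32.

The leaving nitrogen remains for the end of the board. We record a C2-N3 bond order of 0.80, and the lengths are C2-N3 measuring 1.47 Å at the path's reactant end and C2-N3 measuring 1.54 Å at the saddle point. The forecast of 1.75 Å for C2-N3 is 0.21 Å longer than the calculated value. The electronic energies contain no zero-point energy, while a hydrogen moves in this step. Not drawn is a hydrogen bond at the end, from the former H4 to a carbonyl oxygen (three bonds from O4). The path ends with the pyridine off the carbon, and a shallow adduct in between cannot be ruled out at the reference level.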